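`O=[c:4]1[o:7][c:6](-c2ccccc2)[n:3][n:5]1-c1cc(F)cc(F)c1`

Two aryl groups sit on the ring of the reactant, a plain phenyl group on C6 and a difluorophenyl group on N5, the two fluorine atoms of the latter each meta to the point of attachment: `O=[c:4]1[o:7][c:6](-c2ccccc2)[n:3][n:5]1-c1cc(F)cc(F)c1>>O=[C:4]=[O:7].Fc1cc(F)cc([N-:5][N+:3]#[C:6]c2ccccc2)c1`. As drawn, from left to right, this step is a loss of carbon dioxide from a 1,3,4-oxadiazol-2(3H)-one to a nitrile imine.

The reactant, `O=[c:4]1[o:7][c:6](-c2ccccc2)[n:3][n:5]1-c1cc(F)cc(F)c1`, has a five-membered ring, and read around it the atoms run C4, O7, C6, N3, N5. The ring holds two carbons, C4 and C6, and three heteroatoms, O7, N3 and N5. C4 carries the exocyclic carbonyl oxygen and is bonded to O7 and N5. C6 is bonded to O7 and N3 and carries the phenyl group. N3 has no substituent beyond its two ring neighbours, C6 and N5. N5 is bonded to N3 and C4 and carries the difluorophenyl group. The reactant bears no formal charge as drawn.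

Two ring bonds break, C6-O7 and N5-C4. C4 and O7 lie between these two bonds, so the ring comes apart into two molecules. The two nitrogens stay bonded to each other, and the phenyl and difluorophenyl rings stay as drawn. C4-O7 rises to a double bond, and C4 now bears two doubly bonded oxygens in `O=C=O`. The other product, `Fc1cc(F)cc([N-:5][N+:3]#[C:6]c2ccccc2)c1`, is an open chain: C6-N3 is drawn as a triple bond, N3 bears a formal positive charge, and N5 bears a formal negative charge.

Counted from the reactant at its lowest located minimum; in this class one molecule passes through the saddle point; all at B3LYP-D3(BJ)/def2-SVP in the gas phase, the geometries and harmonic frequencies too. Added here is the change in zero-point energy, the energy that a molecule's vibrations keep even at absolute zero. A correction of -3.3 kcal/mol leads from 53.0 kcal/mol in electronic energy to 49.7 kcal/mol with zero-point energy. 83 reactions of the class are counted: their median correction is -3.3 kcal/mol, and four of five run from -3.6 kcal/mol to -3.0 kcal/mol. Taking 3.3 kcal/mol off the electronic barrier of each of these reactions gave the one with zero-point energy to within 0.3 kcal/mol in at least four cases in five: the margin to keep. Here: 49.7 kcal/mol with the median correction, 49.7 kcal/mol by the calculation: 0.0 kcal/mol apart, inside the margin.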